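I start with the ring. The reactant `CC(=O)O[C:9]1=[C:2](C(C)(C)C)[O:6][C:3](=[O:5])[C:8]1=O` is a five-membered ring. Going round it, I meet C9, C2, O6, C3 and C8. C2 carries a tert-butyl group. C9 carries an acetoxy group, attached through its ester oxygen. C3 sits between the ring oxygen O6 and C8, and it carries the carbonyl oxygen O5. C8 carries a carbonyl oxygen of its own. C9 and C2 share the ring double bond.

Now the whole step as drawn: `CC(=O)O[C:9]1=[C:2](C(C)(C)C)[O:6][C:3](=[O:5])[C:8]1=O>>CC(=O)O[C:9]([C:2](C(C)(C)C)=[O:6])=[C:8]=O.[C-:3]#[O+:5]`. I go through the bonds. O6-C3 breaks. C3-C8 breaks. C3 departs with O5, and C3-O5 rises to a triple bond. O6-C2 rises to a double bond. C8-C9 rises to a double bond. C9-C2 drops to a single bond. The step drawn here, read from left to right, is a loss of carbon monoxide from a furan-2,3-dione to an alpha-oxoketene.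

I have three questions. How high is the saddle point of this step? What happens to that figure when I keep the geometries and change the level? Where does the step end?

I need a convention before I quote any energy. Energies are given in electronic energy at ωB97M-V/def2-TZVP//B3LYP-D3(BJ)/def2-SVP in the gas phase, unless something else is named, and a barrier is counted from the reactant at its lowest located minimum. For this saddle point I take a 33.4 kcal/mol barrier in electronic energy above the reactant at its lowest located minimum at ωB97M-V/def2-TZVP//B3LYP-D3(BJ)/def2-SVP in the gas phase.

Next I hold the structures fixed and change the level alone. The barrier in electronic energy above the reactant at its lowest located minimum in the gas phase, always with the saddle point and the minima on both sides as optimised at B3LYP-D3(BJ)/def2-SVP, comes to 34.0 kcal/mol at B3LYP-D3(BJ)/def2-SVP, 30.8 kcal/mol at B3LYP-D3(BJ)/def2-TZVP, 34.5 kcal/mol at M06-2X/def2-TZVP and 33.4 kcal/mol at ωB97M-V/def2-TZVP.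

I now set two of these against the level that produced the geometries. I begin with the larger basis on the same functional. Going from B3LYP-D3(BJ)/def2-SVP to B3LYP-D3(BJ)/def2-TZVP//B3LYP-D3(BJ)/def2-SVP, in electronic energy in the gas phase, lowers the barrier, counted from the reactant at its lowest located minimum, by 3.2 kcal/mol. I turn to the other functional. Going from B3LYP-D3(BJ)/def2-SVP to M06-2X/def2-TZVP//B3LYP-D3(BJ)/def2-SVP, in electronic energy in the gas phase, moves the barrier, counted from the reactant at its lowest located minimum, by 0.5 kcal/mol, which counts as about the same.

That leaves the end of the path. The step has a reaction energy in electronic energy between the minima at the two ends of the path at B3LYP-D3(BJ)/def2-SVP in the gas phase that comes to 20.4 kcal/mol. It also has a reaction energy in electronic energy between the minima at the two ends of the path at ωB97M-V/def2-TZVP//B3LYP-D3(BJ)/def2-SVP in the gas phase that comes to 16.8 kcal/mol.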